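`C/[C:2](=[CH:1]/[C:9](C(F)(F)F)=[O:6])[O:4][C:8](=O)c1cccc(C#N)c1`

O6-C8 forms in the reaction `C/[C:2](=[CH:1]/[C:9](C(F)(F)F)=[O:6])[O:4][C:8](=O)c1cccc(C#N)c1>>C[C:2](/[CH:1]=[C:9](/C(F)(F)F)[O:6][C:8](=O)c1cccc(C#N)c1)=[O:4]`. O4-C8 breaks in the same reaction. As drawn, from left to right, this step is a 1,5-shift of an acyl group between the two oxygens of an enol ester of a 1,3-dicarbonyl compound.

The reactant, `C/[C:2](=[CH:1]/[C:9](=[O:6])C(F)(F)F)[O:4][C:8](=O)c1cccc(C#N)c1`, is best read along the atoms O4, C2, C1, C9 and O6. C2 carries a methyl group and O4, and it is double-bonded to C1. C1 carries one hydrogen and links C2 to C9. C9 carries a trifluoromethyl group and O6, which is a ketone oxygen in the reactant. O4 joins C2 to C8, the carbonyl carbon of the acyl group. On its far side, C8 bears a benzene ring, and a cyano group stands meta to that attachment on the ring.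

The acyl group is the part that changes partners. C8 keeps its own carbonyl oxygen and its ring, and it exchanges O4 for O6. One bond forms and one breaks. The remaining changes run through the atoms between the two oxygens. C2-O4 rises to a double bond, and C1-C2 drops to a single bond. C9-C1 rises to a double bond, and O6-C9 drops to a single bond.

The product, `C[C:2](=[O:4])/[CH:1]=[C:9](\[O:6][C:8](=O)c1cccc(C#N)c1)C(F)(F)F`, therefore has the same atoms in a new arrangement. C2 is now a ketone carbon bearing the methyl group, with O4 as its oxygen. C9 is now an enol carbon bearing the trifluoromethyl group and the acyloxy oxygen O6. C1 still carries its hydrogen and now stands double-bonded to C9.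

The two ends of the chain carry different groups, methyl on C2 and trifluoromethyl on C9, so the product is a different compound from the reactant. The acyl carbon C8 stands between O4 and O6 at the saddle point of this shift, and the path was followed from there down to both of these structures.

A bond's progress is the share made of its change in Wiberg bond order from end to end of the path; the energies, electronic, in the gas phase, at B3LYP-D3(BJ)/def2-SVP, count from the minimum at the reactant end of the path. 15.7 kcal/mol up to the saddle point, +0.3 kcal/mol from end to end of the path. At the saddle point O6-C8 measures 1.76 Å (bond order 0.45) and O4-C8 measures 1.77 Å (bond order 0.45). There the two forming and breaking bonds have come 50% of their way on the mean; in its class, 73 steps computed alike, the median is 50% and eight of ten lie between 49% and 51%: this step lies at that median. Of these steps the half with a reaction energy of +0.3 kcal/mol or under has its saddle points at a median of 50%, the other half at 51%: within a point of each other: in this class the two halves do not part; this step is of the half with the lower reaction energies. From class to class: of the 87 classes computed alike, the third whose median reaction energies are the most downhill (-107.9 kcal/mol to -31.5 kcal/mol) has its classes' saddle points at a median of 27%, the middle third 39%, the third at the uphill end (-9.5 kcal/mol to +39.7 kcal/mol) 51%; this step's class, at +0.3 kcal/mol, is of the last third; for related steps textbooks know this direction, the more downhill the earlier the saddle point, as the Hammond postulate. Eight of ten or more of the steps of this step's class keep within one point of its median; allow for as much on a next step of the class.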